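`C[C:3]1=[CH:9][C:5](=O)[C@H:6]1c1cccnc1`

Which of the bonds C5-C6, C5-C9, C9-C3 and C3-C6 have to be made or broken in `C[C:3]1=[CH:9][C:5](=O)[C@H:6]1c1cccnc1>>C/[C:3]([CH:9]=[C:5]=O)=[CH:6]\c1cccnc1`, and what sits at those atoms?

The step drawn here, read from left to right, is an electrocyclic ring opening of a cyclobutenone to a vinylketene. C5-C6 breaks, and it is the one bond of the four that is lost outright. C5-C9 rises to a double bond, C3-C6 rises to a double bond, and C9-C3 drops to a single bond. No pair of atoms that is unbonded in the reactant is bonded in the product.

The reactant is a four-membered ring ketone with one ring double bond, substituted by a methyl group and a pyridine ring. In it, C3 bears the methyl group and is double-bonded to C9, which bears one hydrogen. C5 is the carbonyl carbon, joined to C9 and C6. C6 is a stereocentre, drawn with one configuration, and bears one hydrogen and the pyridine ring, attached through the ring carbon meta to the nitrogen. The product is an open-chain ketene, in which C5 has double bonds to oxygen and to C9. C6 is an alkene carbon and its stereocentre is gone. The methyl group on C3 and the pyridine ring on C6 are drawn cis across C3-C6.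

Each reaction energy is taken between the minima at the two ends of the path; the energies are electronic, in the gas phase; the two levels differ in how the energy is computed, not in the structures: the geometries are those of B3LYP-D3(BJ)/def2-SVP. From M06-2X/def2-TZVP to ωB97M-V/def2-TZVP this step's reaction energy goes from -2.1 kcal/mol to 1.0 kcal/mol; that is a shift of +3.1 kcal/mol; so the reaction energy changes sign with the level. Within the class, over 127 counted steps, the shift has its median at +2.6 kcal/mol; +2.1 kcal/mol to +3.4 kcal/mol holds eight of ten; this step, one of those counted, lies inside that span. With a further step of this class in hand, its reaction energy at M06-2X/def2-TZVP plus 2.6 kcal/mol stands for the one at ωB97M-V/def2-TZVP, usually to within 0.8 kcal/mol (how far that span reaches from its median); what the margin covers is the shift's spread among the counted steps, not the error of either level. Applied to this step, the rule turns -2.1 kcal/mol into 0.5 kcal/mol (plus 2.6 kcal/mol), against 1.0 kcal/mol at ωB97M-V/def2-TZVP, a gap of 0.5 kcal/mol, inside the margin.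

How often such an estimate holds was counted on some computed cases of the class; for further cases it may hold less often.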